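Question: in `[CH:6]#[N+:7][CH2-:8].C[C:3](C)=[CH:5]C#N>>C[C:3]1(C)[CH2:8][N:7]=[CH:6][C@@H:5]1C#N`, is it the terminal carbon-hydrogen carbon of the three-atom partner whose charge changes most on the way to the transition state?

Answer. One molecule as drawn is a chain of a methine carbon, a positively charged nitrogen and a negatively charged methylene carbon; the other is an alkene with two methyl groups at one end and a cyano group at the other. The bonds C6-C5 and C8-C3 form, and a five-membered ring closes.

In the names used from here on, partner A is `[CH:6]#[N+:7][CH2-:8]`, which bears C6, N7 and C8, and partner B is `C[C:3](C)=[CH:5]C#N`, which bears C3 and C5. For the starting point of the numbers on the atoms C6 to C3, at the reactant end of the path the two partners lie side by side in one complex.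

The IAO charges on the labelled atoms, at B3LYP-D3(BJ)/def2-SVP, in e, each at the reactant end of the path, at the transition state and at the product end: C6 -0.24, -0.08, 0.02; N7 0.02, -0.02, -0.25; C8 -0.27, -0.23, -0.14; C5 -0.23, -0.22, -0.18; C3 0.11, 0.04, 0.05. C6 is the methine carbon drawn with a triple bond to the nitrogen N7, and among the labelled atoms C6 has become more positive by 0.16 e on the way to the transition state, more than any other. C6 lies at the other end of the three-atom chain from the bond C8-C3, with N7 and C8 between. Counted over the whole chain of C6, N7 and C8, partner A as a whole bears a net charge of +0.15 e at the transition state: it has given up that much negative charge to the other partner.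

The Wiberg bond orders (IAO basis, at B3LYP-D3(BJ)/def2-SVP) of the bonds that change, again at the reactant end of the path, the transition state and the product end: C6-C5 0.00, 0.21, 0.96; C8-C3 0.00, 0.28, 0.96; C5-C3 1.75, 1.52, 0.94; N7-C8 1.65, 1.41, 1.02; in addition, C6-N7 as drawn goes from a triple to a double bond. A synchronicity of 1 would mean that the bonds that form or break (C6-C5 and C8-C3) have all gone through the same share of their change in bond order at the transition state; it is 0.87, and the bonds that only change their order are not counted in it. C8 is the methylene carbon and C3 the alkene carbon that bears the two methyl groups. C8-C3 makes up 63% of the stretching of the two forming bonds in the transition state's imaginary mode (413i cm-1): the largest share.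

For the ring closure through C6-C5 and C8-C3 the calculation gives an 8.7 kcal/mol barrier in electronic energy above the separated molecules at ωB97M-V/def2-TZVP//B3LYP-D3(BJ)/def2-SVP in the gas phase.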